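In `c1coc(/[CH:3]=[CH:9]/[CH:4]=[CH2:7])c1` a furan ring sits on C3, at one end of a four-carbon chain, and C7 at the other end of that chain is a methylene end. In `C=CC(=O)[CH:5]=[CH2:6]` the carbonyl group sits on C5, and C6 beside it is a methylene end. Across the carbonyl group stands a further vinyl group, unchanged on both sides of the step as drawn.

What do these two molecules become? The step runs `c1coc(/[CH:3]=[CH:9]/[CH:4]=[CH2:7])c1.C=CC(=O)[CH:5]=[CH2:6]>>C=CC(=O)[C@H:5]1[C@@H:3](c2ccco2)[CH:9]=[CH:4][CH2:7][CH2:6]1`. As drawn, from left to right, this step is a Diels-Alder reaction. Two bonds form, C7-C6 and C3-C5, and they close a six-membered ring in the product, with the furan ring on C3 and the carbonyl group on C5. C4-C9 rises to a double bond, while C7-C4, C9-C3 and C6-C5 each drop to a single bond.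

Where does the geometry come from? The saddle point and the minima on both sides were optimised at B3LYP-D3(BJ)/def2-SVP in gas phase. At the saddle point the reacting atoms form a ring of six atoms, and the shape is endo, with the carbonyl group s-cis to the reacting C6-C5 double bond.

Two questions stand open. How high is the barrier at the geometry's own level? And how far does the number differ at each other level, taken as a single point on those same structures?

Start with the geometry's own level. Unless something else is named, barriers are counted from the separated molecules and given in electronic energy, in the gas phase, at B3LYP-D3(BJ)/def2-SVP. The calculation gives a 5.0 kcal/mol barrier above the separated molecules, in electronic energy at B3LYP-D3(BJ)/def2-SVP in the gas phase. The step as a whole comes with a reaction energy that comes to -38.1 kcal/mol between the separate, relaxed molecules of the two sides, in electronic energy at B3LYP-D3(BJ)/def2-SVP in the gas phase.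

What does B3LYP/def2-SVP give on these structures? The saddle point now stands at a 17.5 kcal/mol barrier above the separated molecules, in electronic energy at B3LYP/def2-SVP//B3LYP-D3(BJ)/def2-SVP in the gas phase. The step as a whole comes out with a reaction energy that comes to -27.1 kcal/mol between the separate, relaxed molecules of the two sides, in electronic energy at B3LYP/def2-SVP//B3LYP-D3(BJ)/def2-SVP in the gas phase. Going from B3LYP-D3(BJ)/def2-SVP to B3LYP/def2-SVP//B3LYP-D3(BJ)/def2-SVP, in electronic energy in the gas phase, raises the barrier, counted from the separated molecules, by 12.5 kcal/mol.

Next in line is PBE0-D3(BJ)/def2-TZVP, and the question is the same. Its single point yields a 6.3 kcal/mol barrier above the separated molecules, in electronic energy at PBE0-D3(BJ)/def2-TZVP//B3LYP-D3(BJ)/def2-SVP in the gas phase. For the two sides of the step it yields a reaction energy that comes to -42.2 kcal/mol between the separate, relaxed molecules of the two sides, in electronic energy at PBE0-D3(BJ)/def2-TZVP//B3LYP-D3(BJ)/def2-SVP in the gas phase. Going from B3LYP-D3(BJ)/def2-SVP to PBE0-D3(BJ)/def2-TZVP//B3LYP-D3(BJ)/def2-SVP, in electronic energy in the gas phase, raises the barrier, counted from the separated molecules, by 1.3 kcal/mol.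

And M06-2X/6-311+G(d,p), the remaining level? Computed on the same structures, the step has a 9.8 kcal/mol barrier above the separated molecules, in electronic energy at M06-2X/6-311+G(d,p)//B3LYP-D3(BJ)/def2-SVP in the gas phase. Its two sides are separated by a reaction energy that comes to -41.6 kcal/mol between the separate, relaxed molecules of the two sides, in electronic energy at M06-2X/6-311+G(d,p)//B3LYP-D3(BJ)/def2-SVP in the gas phase. Going from B3LYP-D3(BJ)/def2-SVP to M06-2X/6-311+G(d,p)//B3LYP-D3(BJ)/def2-SVP, in electronic energy in the gas phase, raises the barrier, counted from the separated molecules, by 4.8 kcal/mol.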